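Two molecules meet here, and each carries its substituent directly on a reacting atom. The nitrile sulfide `Fc1cccc([C:7]#[N+:2][S-:4])c1` is drawn as an open chain: C7 carries a fluorophenyl ring and is triple-bonded to N2, N2 bears the formal positive charge, and S4 at the other end bears the formal negative charge. The alkyne `CC(C)(C)[C:8]#[CH:5]` has two unlike ends as well: C8 carries a tert-butyl group, and C5 carries one hydrogen atom. Both molecules are unsymmetrical, so two orientations can be drawn. Each orientation makes one carbon-carbon bond and one sulfur-carbon bond, and the two differ in which alkyne carbon goes to which end of the chain. Each orientation ends in a five-membered ring of sulfur, nitrogen and three carbon atoms.

On one path, the substituted carbon at carbon path, C7-C8 forms and S4-C5 forms, which gives `CC(C)(C)[c:8]1[cH:5][s:4][n:2][c:7]1-c1cccc(F)c1`. The tert-butyl group then stands on the ring carbon bonded to the carbon that bears the aryl ring, and C5 with its hydrogen is bonded to sulfur. On the other path, the substituted carbon at sulfur path, C7-C5 forms and S4-C8 forms, which gives `CC(C)(C)[c:8]1[cH:5][c:7](-c2cccc(F)c2)[n:2][s:4]1`. There the tert-butyl group stands on the ring carbon bonded to sulfur, and C5 with its hydrogen lies between C8 and C7.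

From these structures alone the forecaster reasoned that the two new bonds would be unlike in the transition state. It expected a long, soft bond to sulfur and a short, tight bond to C7. The forecaster thought that the alkyne carbon paired with C7 would sit in the tighter part of the transition state, and that the aryl ring on C7 would add to the compression. Placing C8 beside C7 should force the tert-butyl group against the fluorophenyl ring at the tight bond, and the forecaster judged that to be costly. Placing C8 at sulfur would put the tert-butyl group at the long bond to a large atom with diffuse lone pairs, and the open C5 would make the short bond to C7. The forecaster reasoned that C5 would carry the larger occupied coefficient of the alkyne, and that it would be the natural partner for an electrophilic carbon end. The forecaster expected that the path with the substituted carbon at sulfur would have the lower barrier, and it guessed how many kilocalories would separate the two paths.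

What follows is electronic energy at ωB97M-V/def2-TZVP on geometries from B3LYP-D3(BJ)/def2-SVP in the gas phase wherever nothing else is named, with each barrier counted from the separated molecules. On the direction of the gap, the blind forecast that the substituted carbon at sulfur path would have the lower barrier holds: the barrier in electronic energy above the separated molecules at ωB97M-V/def2-TZVP//B3LYP-D3(BJ)/def2-SVP in the gas phase on the substituted carbon at carbon path, 15.6 kcal/mol, is higher than that on the substituted carbon at sulfur path, 11.0 kcal/mol. The blind forecast of 3.0 kcal/mol for the gap by which the substituted carbon at sulfur path would lie below the other, both barriers taken in electronic energy above the separated molecules at ωB97M-V/def2-TZVP//B3LYP-D3(BJ)/def2-SVP in the gas phase, came out 1.6 kcal/mol too small, which counts as a hit.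

The optimised structures come next, and bond orders are Wiberg bond orders in the IAO basis, at B3LYP-D3(BJ)/def2-SVP. The calculation has 2.46 Å for C7-C8 and 2.58 Å for S4-C5 at the transition state of the substituted carbon at carbon path. S4-C5 and C7-C8 are about equally far along at the transition state of the substituted carbon at carbon path. The companion structure has 2.25 Å for C7-C5 and 2.94 Å for S4-C8 at the transition state of the substituted carbon at sulfur path.

Between these two transition states, the barrier in electronic energy above the separated molecules at ωB97M-V/def2-TZVP//B3LYP-D3(BJ)/def2-SVP in the gas phase of the substituted carbon at carbon path lies 4.6 kcal/mol above that of the substituted carbon at sulfur path. On that gap, the substituted carbon at sulfur path is favoured over the substituted carbon at carbon path, of the paths computed. Placed side by side, the two paths are about the same in the mean share of their change in bond order that the two forming bonds have made and the synchronicity, all at the transition state. As for position on the path, the transition state is early in both paths.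

The two ring products are isomers, and their energies can be set beside each other as well: the reaction energy in electronic energy between the separate, relaxed molecules of the two sides at ωB97M-V/def2-TZVP//B3LYP-D3(BJ)/def2-SVP in the gas phase on the substituted carbon at carbon path, -82.0 kcal/mol, is higher than that on the substituted carbon at sulfur path, -87.5 kcal/mol. One further comparison of the barriers remains, in which the barrier in electronic energy above the separated molecules at B3LYP-D3(BJ)/def2-SVP in the gas phase on the substituted carbon at carbon path, 12.2 kcal/mol, is higher than that on the substituted carbon at sulfur path, 6.2 kcal/mol.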